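The same two molecules, two ways of joining them: before anything is claimed, the fork itself has to be laid out. On path 1 the change is `C=C/[CH:6]=[N+:8](\C)[CH2-:7].CC[C:4]#[C:5]C>>C=C[C@@H:6]1[N:8](C)[CH2:7][C:4](CC)=[C:5]1C`, and on path 2 it is `C=C/[CH:6]=[N+:8](\C)[CH2-:7].CC[C:4]#[C:5]C>>C=C[C@@H:6]1[N:8](C)[CH2:7][C:5](C)=[C:4]1CC`.

What does each partner bring? In `C=C/[CH:6]=[N+:8](\C)[CH2-:7]` the nitrogen N8 carries a formal plus charge and a methyl group. It is double-bonded to C6, which bears a vinyl group, and single-bonded to the methylene end C7, which carries a formal minus charge. In `CC[C:4]#[C:5]C` a triple bond joins C4, which bears an ethyl group, to C5, which bears a methyl group.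

Each end of the first partner has to meet a carbon of that triple bond, and there are two ways to pair them. Path 1 forms C6-C5 and C7-C4. Path 2 forms C6-C4 and C7-C5. Both close a ring of five atoms, and on both C6-N8 drops to a single bond and C4-C5 drops from a triple to a double bond. The drawn products differ in the group beside C6. In `C=C[C@H:6]1[C:5](C)=[C:4](CC)[CH2:7][N:8]1C` from path 1, the methyl-bearing ring carbon is bonded to C6; in `C=C[C@H]1C(CC)=C(C)CN1C` from path 2, the ethyl-bearing ring carbon is.

The drawings give no numbers, so the open questions have to go to the calculation. The terms need fixing beforehand: the bond orders are of Wiberg's kind, in the IAO basis and the charges are IAO charges, at B3LYP-D3(BJ)/def2-SVP. How far along each path does the transition state lie? Do the two transition states differ in the progress of the new bonds? What does each barrier come to, and can the two be told apart?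

Start with the position on each path. The transition state is early in both paths.

Next, the comparison of the two saddle points, bond by bond and at the two ends of the first partner. The two paths are about the same in the mean share of their change in bond order that the two forming bonds have made, the charge on C6, the charge on C7 and the synchronicity, all at the transition state.

What remains to inspect is the pair of carbons that trade places between the paths: C4 and C5 each meet C6 on one path and C7 on the other. What charge does each carry at the saddle point? Path 1 shows -0.09 e on C4 at the transition state of path 1 and -0.09 e on C5. Path 2 shows -0.10 e on C4 at the transition state of path 2 and -0.09 e on C5.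

Now the energies, and a sceptic asks what they are counted from. Energies are given in electronic energy at ωB97M-V/def2-TZVP//B3LYP-D3(BJ)/def2-SVP in the gas phase and a barrier is counted from the separated molecules, unless something else is named. What barrier does each path have? The barrier in electronic energy above the separated molecules at ωB97M-V/def2-TZVP//B3LYP-D3(BJ)/def2-SVP in the gas phase on path 1, 3.0 kcal/mol, and that on path 2, 3.1 kcal/mol, are about the same.

How large is the gap between them? The barrier in electronic energy above the separated molecules at ωB97M-V/def2-TZVP//B3LYP-D3(BJ)/def2-SVP in the gas phase of path 2 and that of path 1 lie 0.1 kcal/mol apart, which counts as about the same. For the verdict, path 1 and path 2 lie too close to name a winner.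

What about the far end of each path, the two ring products? The reaction energy in electronic energy between the separate, relaxed molecules of the two sides at ωB97M-V/def2-TZVP//B3LYP-D3(BJ)/def2-SVP in the gas phase on path 1, -81.5 kcal/mol, and that on path 2, -81.8 kcal/mol, are about the same.

One last question concerns the method used for the geometries, which has barriers of its own. What are they? The barrier in electronic energy above the separated molecules at B3LYP-D3(BJ)/def2-SVP in the gas phase on path 1, 0.6 kcal/mol, and that on path 2, 0.8 kcal/mol, are about the same.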